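The bond that has to break in `CCOC(=O)[C:9]1=[CH:3][C@@H:7](C)[O:6]1>>CCOC(=O)[C:9](/[CH:3]=[CH:7]/C)=[O:6]` is O6-C7. O6-C9 rises to a double bond, C3-C7 rises to a double bond, and C9-C3 drops to a single bond. The drawn ring has four atoms. The ester group sits on C9, and a methyl group sits on C7, the carbon that lets go of oxygen. The step drawn here, read from left to right, is a four-electron ring opening of a 2H-oxete.

What has to be known about this step? Does O6-C7 part while the other three bonds stay as drawn, or do all four shift in one movement? Does the oxygen take up charge as it leaves C7? And what does the passage cost? A drawing settles none of this, so each question needs its own evidence.

How long has the breaking bond become at the saddle point? The optimised structures have O6-C7 at 1.48 Å at the reactant end of the path and O6-C7 at 1.98 Å at the transition state. A length alone leaves the other bonds open. To follow them, note that the bond orders are of Wiberg's kind, in the IAO basis and the charges are IAO charges, at B3LYP-D3(BJ)/def2-SVP. The breaking bond appears with O6-C7 with a bond order of 0.52 at the transition state, and O6-C7 stands at 46% of its change in bond order. And the three bonds that change their order? They stand at O6-C9 with a bond order of 1.34, C3-C7 with a bond order of 1.23 and C9-C3 with a bond order of 1.48.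

Is this one event, and where between reactant and product does the saddle point lie? Along the path the bonds change in one stage, and the transition state is central.

Now the charge. The oxygen carries O6 with a charge of -0.37 e at the reactant end of the path and O6 with a charge of -0.43 e at the transition state. Its departing partner carries C7 with a charge of 0.12 e at the reactant end of the path and C7 with a charge of 0.11 e at the transition state.

That leaves the cost of the passage, and for that a convention is needed: unless something else is named, an energy here is an electronic energy at ωB97M-V/def2-TZVP on geometries from B3LYP-D3(BJ)/def2-SVP in the gas phase, and a barrier is counted from the reactant at its lowest located minimum. The step has to cross a barrier in electronic energy above the reactant at its lowest located minimum at ωB97M-V/def2-TZVP//B3LYP-D3(BJ)/def2-SVP in the gas phase that comes to 26.5 kcal/mol. And where does it end? The calculation closes the step with a reaction energy in electronic energy between the separate, relaxed molecules of the two sides at ωB97M-V/def2-TZVP//B3LYP-D3(BJ)/def2-SVP in the gas phase that comes to -22.7 kcal/mol.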